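How high is the barrier for the reaction of `C[C:9](Cl)=[C:8]=O` with `C[C:1](F)=[C:6]=O`, and what does that height depend on? C9 bears a methyl group and a chlorine atom and is doubly bonded to the carbonyl carbon C8. C1 bears a methyl group and a fluorine atom and is doubly bonded to the carbonyl carbon C6. C9-C6 and C8-C1 are new bonds, while C9-C8 and C1-C6 each drop to a single bond. The drawn product has a four-membered ring with two carbonyl groups. As drawn, from left to right, this step is a [2+2] cycloaddition of two ketenes to a cyclobutane-1,3-dione.

The forecaster reasoned that the halogens would make each carbonyl carbon more electrophilic and each halogen-bearing carbon less nucleophilic. The forecaster judged that the methyl groups on C9 and C1 would raise the transition state. The forecaster reasoned that the high energy of ketenes would make the reaction release energy. It expected the four-membered ring with its two carbonyl groups to limit that release.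

Now to the energies: barriers are counted from the separated molecules; unless something else is named they are given in electronic energy, in the gas phase, at ωB97M-V/def2-TZVP//B3LYP-D3(BJ)/def2-SVP. The calculation finds a barrier in electronic energy above the separated molecules at ωB97M-V/def2-TZVP//B3LYP-D3(BJ)/def2-SVP in the gas phase that comes to 6.8 kcal/mol. The blind forecast of 33.0 kcal/mol for the barrier in electronic energy above the separated molecules at ωB97M-V/def2-TZVP//B3LYP-D3(BJ)/def2-SVP in the gas phase came out 26.2 kcal/mol too high. For the overall step, the computed result is a -41.2 kcal/mol reaction energy in electronic energy between the separate, relaxed molecules of the two sides at ωB97M-V/def2-TZVP//B3LYP-D3(BJ)/def2-SVP in the gas phase. The blind forecast of -25.0 kcal/mol for the reaction energy in electronic energy between the separate, relaxed molecules of the two sides at ωB97M-V/def2-TZVP//B3LYP-D3(BJ)/def2-SVP in the gas phase came out 16.2 kcal/mol too high.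

Zero-point energy comes in next, with a barrier in electronic energy with zero-point energy above the separated molecules at ωB97M-V/def2-TZVP//B3LYP-D3(BJ)/def2-SVP in the gas phase that comes to 7.5 kcal/mol. Enthalpy then gives a barrier in enthalpy above the separated molecules at ωB97M-V/def2-TZVP//B3LYP-D3(BJ)/def2-SVP in the gas phase that comes to 7.0 kcal/mol. Free energy brings a barrier in free energy (harmonic, 1 atm) above the separated molecules at ωB97M-V/def2-TZVP//B3LYP-D3(BJ)/def2-SVP in the gas phase that comes to 20.7 kcal/mol.

The treatment of low modes after Grimme gives each vibration an entropy between that of a harmonic oscillator and that of a free rotor, the closer to the rotor the softer the vibration, and keeps zero-point energy and enthalpy harmonic. On that treatment the saddle point has a barrier in free energy (low modes after Grimme, 1 atm) above the separated molecules at ωB97M-V/def2-TZVP//B3LYP-D3(BJ)/def2-SVP in the gas phase that comes to 21.1 kcal/mol.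

The standard state is the next choice. With harmonic modes it yields a barrier in free energy (harmonic, 1 M) above the separated molecules at ωB97M-V/def2-TZVP//B3LYP-D3(BJ)/def2-SVP in the gas phase that comes to 18.8 kcal/mol. With low modes after Grimme comes a barrier in free energy (low modes after Grimme, 1 M) above the separated molecules at ωB97M-V/def2-TZVP//B3LYP-D3(BJ)/def2-SVP in the gas phase that comes to 19.2 kcal/mol.

A second starting point for the count remains. From that zero the calculation gives a barrier in electronic energy above the complex of the two partners at ωB97M-V/def2-TZVP//B3LYP-D3(BJ)/def2-SVP in the gas phase that comes to 10.6 kcal/mol. Free energy from the same zero carries a barrier in free energy (harmonic, 1 atm) above the complex of the two partners at ωB97M-V/def2-TZVP//B3LYP-D3(BJ)/def2-SVP in the gas phase that comes to 14.1 kcal/mol. With low modes after Grimme, the complex as zero gives a barrier in free energy (low modes after Grimme, 1 atm) above the complex of the two partners at ωB97M-V/def2-TZVP//B3LYP-D3(BJ)/def2-SVP in the gas phase that comes to 12.5 kcal/mol.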